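I have one step to solve, and I write it down: `FC(F)[C:4]#[CH:9].C[S:8][OH:7]>>C[S@:8](/[CH:9]=[CH:4]/C(F)F)=[O:7]`. Partner A is `[CH:9]#[C:4]C(F)F`, which bears C4 and C9, and partner B is `C[S:8][OH:7]`, which bears H7, O7 and S8.

I open with the frontier orbitals. I note the HOMO of partner A at -8.5 eV at B3LYP-D3(BJ)/def2-SVP and the LUMO of partner A at -0.1 eV at B3LYP-D3(BJ)/def2-SVP. Next I note the HOMO of partner B at -6.1 eV at B3LYP-D3(BJ)/def2-SVP and the LUMO of partner B at -0.1 eV at B3LYP-D3(BJ)/def2-SVP. Which filled orbital sits closer to which empty one? The gap from the HOMO of partner B to the LUMO of partner A at B3LYP-D3(BJ)/def2-SVP, 6.0 eV, is smaller than the gap from the HOMO of partner A to the LUMO of partner B at B3LYP-D3(BJ)/def2-SVP, 8.4 eV. I keep that pairing in mind and turn to the drawing.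

The step drawn here, read from left to right, is a syn addition of a sulfenic acid to an alkyne over five centres, giving the vinyl sulfoxide.

I read the bonds now. C4-H7 forms. C9-S8 forms. O7-H7 breaks. That makes two bonds that form and one that breaks. C4-C9 is drawn triple on the left and double on the right, and O7-S8 is drawn single on the left and double on the right. C4 carries the difluoromethyl group, and C9 carries its own hydrogen. S8 carries a methyl group and stays joined to O7. So H7 lands on the substituted carbon, and the sulfur lands on the terminal carbon. I have four questions. Does anything lie between the two ends of the path? How long are the three bonds at the saddle point? How far has each come? Which partner gives electrons?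

I take the path itself. The path runs in one stage. Its saddle point has a single imaginary frequency of 319i cm-1. The three bonds in that structure stand at 1.58 Å for C4-H7 and 2.32 Å for C9-S8 and 1.09 Å for O7-H7 at the transition state. For comparison I take the ends of the path, with an O7-H7 distance of 0.97 Å at the reactant end of the path, a C4-H7 distance of 1.10 Å at the product end of the path and a C9-S8 distance of 1.81 Å.

How far has each bond come? I fix my terms: by bond order is meant the Wiberg bond order in the IAO basis, by charge the IAO charge. I begin with the sulfur. C9-S8 stands at 48% of its change in bond order at the transition state. Now the hydrogen in transit. C4-H7 stands at 28% of its change in bond order, and O7-H7 stands at 28% of its change in bond order. Along the path O7-H7 and C4-H7 change together. At the transition state, C9-S8 is further along than C4-H7. The three forming and breaking bonds have made 35% of their change in bond order on average at the transition state.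

Where does that put the saddle point between the two ends? The transition state is early.

I return to the electrons. Partner B has given up 0.25 e of charge at the transition state, and partner A has taken up 0.25 e of charge at the transition state.

Only now do I ask for energies. The setting, unless another is named: electronic energy with zero-point energy, B3LYP-D3(BJ)/def2-SVP, the gas phase, with a barrier measured from the separated molecules. How high is the climb? I get a barrier of 4.1 kcal/mol at B3LYP-D3(BJ)/def2-SVP in the gas phase, in electronic energy with zero-point energy, above the separated molecules. Where does the step end? The calculation closes it with a -27.9 kcal/mol reaction energy at B3LYP-D3(BJ)/def2-SVP in the gas phase, in electronic energy with zero-point energy, between the separate, relaxed molecules of the two sides.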